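Which bonds have to be made and broken when the two molecules of `O=c1o[cH:1][cH:7][cH:9][c:2]1F.CO[C:6]#[C:5]C>>CO[C:6]1=[C:5](C)[C@H:1]2OC(=O)[C@:2]1(F)[CH:9]=[CH:7]2` become one, and what stands at the reacting atoms? As drawn, from left to right, this step is a Diels-Alder reaction of a 2-pyrone with an alkyne. Two bonds form, C2-C6 and C1-C5, and the drawing shows no bond that breaks. The pyrone is a six-membered ring with one ring oxygen and a carbonyl carbon beside it. In a drawing with alternating bonds, C7-C1 and C2-C9 are its double bonds and C9-C7 is a single bond between them. On the product side, C7-C1 drops to a single bond, C2-C9 drops to a single bond, and C9-C7 rises to a double bond. The triple bond of the alkyne, C6-C5, drops to a double bond. At the reacting atoms, C2 carries the fluorine, C1 carries a hydrogen and the ring oxygen, C6 carries the methoxy group and C5 carries the methyl group. The product is one molecule, a bicyclic lactone with C1 and C2 as its bridgeheads, joined through C7 and C9, through C5 and C6, and through the ring oxygen and the carbonyl carbon. C1 and C2 are stereocentres as the product is drawn. The geometries, the harmonic frequencies and the energies all come from one level, B3LYP-D3(BJ)/def2-SVP in the gas phase; the class is one in which two molecules become one; for both reaction energies the reactant side's energy is taken off the product side's: a difference between the separate, relaxed molecules of the two sides. A correction of +3.6 kcal/mol leads from this step's reaction energy of -42.7 kcal/mol in electronic energy to -39.1 kcal/mol with zero-point energy. The correction is a change in zero-point energy, the energy that every vibration keeps even at absolute zero: two molecules end as one, so free motion has turned into further vibrations, and the product side holds more zero-point energy. Across all classes, over 22,029 computed steps in which two molecules become one (none larger than 28 non-hydrogen atoms), the corrections centre on a median of +4.5 kcal/mol, with four in five between +3.4 kcal/mol and +5.6 kcal/mol; for a step whose class is not counted, that gives: electronic reaction energy plus 4.5 kcal/mol, margin 1.1 kcal/mol. That count is mostly of cycloadditions, though, and a whole class of any kind can lie outside its margin. Narrowed to this class (389 counted steps) the median correction is +4.1 kcal/mol and four in five fall between +3.7 kcal/mol and +4.6 kcal/mol; the step told here stands under that range. On a further step of the class the estimate of the reaction energy with zero-point energy is its electronic reaction energy plus 4.1 kcal/mol, give or take 0.5 kcal/mol, as far as that range reaches from the median; such a margin covers the correction alone and says nothing of how accurate either reaction energy is. On this step the coarser rule gives -38.2 kcal/mol against -39.1 kcal/mol computed: 0.9 kcal/mol apart, inside the coarser rule's margin of 1.1 kcal/mol. Worked with the class's median, -42.7 kcal/mol plus 4.1 kcal/mol comes to -38.6 kcal/mol, 0.5 kcal/mol from the computed -39.1 kcal/mol, inside the class's margin of 0.5 kcal/mol; the nearer estimate is the class's; a step beyond the end of the class's range that lies nearer the median can still lie inside the class's margin, which is that range's longer side.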